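Which groups sit on the reacting atoms of this reaction? `C[c:1]1oc(=O)[cH:5][cH:6][cH:3]1.OC[C:7]#[CH:2]>>C[C@@:1]12OC(=O)[C@@H:5]([CH:6]=[CH:3]1)[CH:2]=[C:7]2CO`

The step drawn here, read from left to right, is a Diels-Alder reaction of a 2-pyrone with an alkyne.

In the pyrone `C[c:1]1[cH:3][cH:6][cH:5]c(=O)o1`, C1 carries a methyl group and is bonded to the ring oxygen. C5 carries one hydrogen and is bonded to the carbonyl carbon of the ring. C3 and C6, each with one hydrogen, link C1 to C5. In the alkyne `[CH:2]#[C:7]CO`, C7 carries a hydroxymethyl group, and C2 is the terminal carbon with its one hydrogen.

Which atoms of the two molecules join? C5-C2 forms and C1-C7 forms. The methyl-bearing carbon meets the hydroxymethyl-bearing carbon, and the terminal carbon meets the carbon next to the carbonyl group.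

What becomes of the bonds between these atoms? C3-C1 drops to a single bond, C5-C6 drops to a single bond, and C6-C3 rises to a double bond. C2-C7, drawn triple in the alkyne, is drawn double in the product.

What does the product look like? In `C[C@@:1]12[CH:3]=[CH:6][C@@H:5]([CH:2]=[C:7]1CO)C(=O)O2`, C1 and C5 are bridgeheads, linked by three bridges: C3 with C6, C7 with C2, and the ring oxygen with the carbonyl carbon.

Barriers are heights above the separated molecules; the barriers told here are electronic energies, all at B3LYP-D3(BJ)/def2-SVP; every structure stays as optimised in the gas phase; a solvent model changes the energy alone.

For this step a barrier of 17.9 kcal/mol in the gas phase stands beside one of 19.1 kcal/mol in a conductor-like polarizable continuum model of toluene, a shift of +1.2 kcal/mol with the change of medium.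

Among the steps counted for the class, 389 in all, a median shift of +0.7 kcal/mol is found, and a span of +0.3 kcal/mol to +1.2 kcal/mol for eight of ten; this step is one of the counted; it lies at the upper edge of that span.

Turning to a further step of this class, add 0.7 kcal/mol to its barrier in the gas phase to estimate the one in the conductor-like model of toluene, plus or minus 0.5 kcal/mol (so far does the span reach from its median); no error of a continuum model is in that margin, only the spread of the shift; the margin of this class is larger than half of its median shift (0.5 kcal/mol against 0.7 kcal/mol): in eight of ten counted steps the barrier shifts the same way, by +0.3 kcal/mol at one end and +1.2 kcal/mol at the other.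

Taking this step as the case, 17.9 kcal/mol plus 0.7 kcal/mol is 18.6 kcal/mol, and the calculation in the conductor-like model of toluene has 19.1 kcal/mol; the two lie 0.5 kcal/mol apart, inside the margin; the barrier in the gas phase, left as it is, lies 1.2 kcal/mol from the value computed in the conductor-like model of toluene.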